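Let us start with what is drawn. In `Fc1ccc([C:5]#[N+:3][O-:2])cc1` the carbon C5 carries the fluorophenyl ring and is triply bonded to N3, which bears a formal positive charge and holds the negatively charged O2. In `C[C:4](Br)=[CH2:9]` the carbon C4 carries a methyl group and a bromine, and C9 is a plain methylene end. To reach `C[C@:4]1(Br)[O:2][N:3]=[C:5](c2ccc(F)cc2)[CH2:9]1`, C5-C9 forms and O2-C4 forms, and C4 ends up as a quaternary ring carbon between O2 and C9.

What would one expect for the energies? The forecaster reasoned that the aryl group delocalises the dipole and should push the barrier up somewhat. It reasoned that the bromine on the alkene should keep the climb small. The forecaster thought that building the fully substituted carbon would add a further cost at the saddle point and in the product. The forecaster argued that two pi bonds are traded for two sigma bonds, so the reaction should release a great deal of energy.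

Now we need a convention: the level is ωB97M-V/def2-TZVP//B3LYP-D3(BJ)/def2-SVP in the gas phase and the energies are given in electronic energy, unless something else is named; a barrier is counted from the separated molecules. For our saddle point, where the reacting atoms form a ring of five, the calculation gives a 14.9 kcal/mol barrier in electronic energy above the separated molecules at ωB97M-V/def2-TZVP//B3LYP-D3(BJ)/def2-SVP in the gas phase. On the height of the climb, the blind forecast of 12.5 kcal/mol for the barrier in electronic energy above the separated molecules at ωB97M-V/def2-TZVP//B3LYP-D3(BJ)/def2-SVP in the gas phase lies 2.4 kcal/mol under the calculated value. The blind forecast of -46.0 kcal/mol for the reaction energy in electronic energy between the separate, relaxed molecules of the two sides at ωB97M-V/def2-TZVP//B3LYP-D3(BJ)/def2-SVP in the gas phase lies 7.9 kcal/mol over the calculated value.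

Next we walk through the kinds of energy. Zero-point energy is the vibrational energy that a molecule keeps even in its ground vibrational state. Adding it, we write down a 15.6 kcal/mol barrier in electronic energy with zero-point energy above the separated molecules at ωB97M-V/def2-TZVP//B3LYP-D3(BJ)/def2-SVP in the gas phase. In enthalpy we have a 15.3 kcal/mol barrier in enthalpy above the separated molecules at ωB97M-V/def2-TZVP//B3LYP-D3(BJ)/def2-SVP in the gas phase. The harmonic free energy comes as a 27.6 kcal/mol barrier in free energy (harmonic, 1 atm) above the separated molecules at ωB97M-V/def2-TZVP//B3LYP-D3(BJ)/def2-SVP in the gas phase. With the low modes treated separately we get a 28.6 kcal/mol barrier in free energy (low modes after Grimme, 1 atm) above the separated molecules at ωB97M-V/def2-TZVP//B3LYP-D3(BJ)/def2-SVP in the gas phase, and at the other standard state a 26.7 kcal/mol barrier in free energy (low modes after Grimme, 1 M) above the separated molecules at ωB97M-V/def2-TZVP//B3LYP-D3(BJ)/def2-SVP in the gas phase.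

Then the level of theory: on the geometries optimised at B3LYP-D3(BJ)/def2-SVP, the saddle point's and those of the minima on both sides, the barrier in electronic energy above the separated molecules in the gas phase comes to 9.9 kcal/mol at B3LYP-D3(BJ)/def2-SVP, 12.8 kcal/mol at B3LYP-D3(BJ)/def2-TZVP, 10.3 kcal/mol at PBE0-D3(BJ)/def2-SVP, 17.0 kcal/mol at ωB97X-D/def2-TZVP and 14.9 kcal/mol at ωB97M-V/def2-TZVP. Against the geometry's own level, going from B3LYP-D3(BJ)/def2-SVP to ωB97X-D/def2-TZVP//B3LYP-D3(BJ)/def2-SVP, in electronic energy in the gas phase, raises the barrier, counted from the separated molecules, by 7.1 kcal/mol. Finally the medium: going from the gas phase to the SMD (solvation model based on density) continuum model of acetonitrile at B3LYP-D3(BJ)/def2-SVP, in electronic energy, moves the barrier, counted from the separated molecules, by 0.8 kcal/mol, which counts as about the same, and going from the gas phase to the SMD (solvation model based on density) continuum model of toluene at B3LYP-D3(BJ)/def2-SVP, in electronic energy, raises the barrier, counted from the separated molecules, by 1.1 kcal/mol.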